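Two bonds have to be made in `C/[CH:9]=[N+:7](/C)[O-:3].CC/[CH:2]=[N:8]/C>>CC[C@H:2]1[O:3][N:7](C)[C@H:9](C)[N:8]1C`: C9-N8 and O3-C2. On the other side of the ledger stand two double bonds: C9-N7 drops to a single bond, and N8-C2 drops to a single bond. As drawn, from left to right, this step is a 1,3-dipolar cycloaddition of a nitrone to an imine.

The structures as drawn show what each partner brings. In the nitrone, C9 carries a methyl group and a hydrogen, while N7 carries a formal positive charge, a methyl group and O3, which bears the formal negative charge. In the imine, C2 carries the ethyl group and a hydrogen, and N8 carries a methyl group. Once C9 is joined to N8 and O3 to C2, a five-membered ring closes, made up of C2, O3, N7, C9 and N8, and the drawn product has no formal charges left.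

The calculation locates the saddle point of this step, with the reacting atoms in a ring of five atoms, in the endo arrangement. The saddle point and the minima on both sides were optimised at B3LYP-D3(BJ)/def2-SVP, and every other level named below is a single point on those geometries. How high does the saddle point stand at the geometry's own level? What does each of the other levels give for the same structures, and how far does each differ from the geometry's own level?

Unless something else is named, an energy here is an electronic energy at B3LYP-D3(BJ)/def2-SVP in the gas phase and a barrier is counted from the separated molecules. The geometry's own level gives a barrier that comes to 17.2 kcal/mol above the separated molecules, in electronic energy at B3LYP-D3(BJ)/def2-SVP in the gas phase. A first single point yields a barrier that comes to 26.2 kcal/mol above the separated molecules, in electronic energy at B3LYP/def2-SVP//B3LYP-D3(BJ)/def2-SVP in the gas phase. The second brings a barrier that comes to 16.7 kcal/mol above the separated molecules, in electronic energy at B3LYP-D3(BJ)/6-31G(d)//B3LYP-D3(BJ)/def2-SVP in the gas phase. The third gives a barrier that comes to 22.8 kcal/mol above the separated molecules, in electronic energy at B3LYP-D3(BJ)/def2-TZVP//B3LYP-D3(BJ)/def2-SVP in the gas phase. Two further single points remain to be told. One of them yields a barrier that comes to 20.0 kcal/mol above the separated molecules, in electronic energy at M06-2X/6-311+G(d,p)//B3LYP-D3(BJ)/def2-SVP in the gas phase. The last brings a barrier that comes to 21.8 kcal/mol above the separated molecules, in electronic energy at M06-2X/def2-TZVP//B3LYP-D3(BJ)/def2-SVP in the gas phase.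

Now the reaction energies, in the same sequence of levels. The geometry's own level assigns the step a reaction energy of -20.2 kcal/mol between the separate, relaxed molecules of the two sides, in electronic energy at B3LYP-D3(BJ)/def2-SVP in the gas phase. The first single point assigns it a reaction energy of -12.4 kcal/mol between the separate, relaxed molecules of the two sides, in electronic energy at B3LYP/def2-SVP//B3LYP-D3(BJ)/def2-SVP in the gas phase. The second gives a reaction energy of -20.7 kcal/mol between the separate, relaxed molecules of the two sides, in electronic energy at B3LYP-D3(BJ)/6-31G(d)//B3LYP-D3(BJ)/def2-SVP in the gas phase. The third gives a reaction energy of -12.6 kcal/mol between the separate, relaxed molecules of the two sides, in electronic energy at B3LYP-D3(BJ)/def2-TZVP//B3LYP-D3(BJ)/def2-SVP in the gas phase. The calculation then arrives at a reaction energy of -25.2 kcal/mol between the separate, relaxed molecules of the two sides, in electronic energy at M06-2X/6-311+G(d,p)//B3LYP-D3(BJ)/def2-SVP in the gas phase. The last single point yields a reaction energy of -23.4 kcal/mol between the separate, relaxed molecules of the two sides, in electronic energy at M06-2X/def2-TZVP//B3LYP-D3(BJ)/def2-SVP in the gas phase.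

What remains is the size of each shift in the barrier, taken level by level against the geometry's own. To begin with, set against B3LYP-D3(BJ)/def2-SVP, B3LYP/def2-SVP//B3LYP-D3(BJ)/def2-SVP raises the barrier, counted from the separated molecules, by 9.0 kcal/mol; both barriers are in electronic energy in the gas phase. For the second single point, set against B3LYP-D3(BJ)/def2-SVP, B3LYP-D3(BJ)/6-31G(d)//B3LYP-D3(BJ)/def2-SVP moves the barrier, counted from the separated molecules, by 0.5 kcal/mol: the two values count as about the same; both barriers are in electronic energy in the gas phase. For the third, set against B3LYP-D3(BJ)/def2-SVP, B3LYP-D3(BJ)/def2-TZVP//B3LYP-D3(BJ)/def2-SVP raises the barrier, counted from the separated molecules, by 5.6 kcal/mol; both barriers are in electronic energy in the gas phase. Turning to the remaining two, set against B3LYP-D3(BJ)/def2-SVP, M06-2X/6-311+G(d,p)//B3LYP-D3(BJ)/def2-SVP raises the barrier, counted from the separated molecules, by 2.8 kcal/mol; both barriers are in electronic energy in the gas phase. Finally, set against B3LYP-D3(BJ)/def2-SVP, M06-2X/def2-TZVP//B3LYP-D3(BJ)/def2-SVP raises the barrier, counted from the separated molecules, by 4.6 kcal/mol; both barriers are in electronic energy in the gas phase.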